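`C[C:3]1(C[C:4](O)=[O:1])C[CH:6]1[NH2:7]`

On a cyclopropane ring, C6 bears an amino group and one hydrogen, while its ring neighbour C3 bears a methyl group and a methylene that leads to the carboxyl carbon C4, as drawn in `C[C:3]1(C[C:4](O)=[O:1])C[CH:6]1[NH2:7]>>[H]/[N:7]=[CH:6]/C[C:3]1(C)C[C:4]1(O)[OH:1]`. The class of this step gathers steps that start from one molecule, drawn from a public data set and recomputed at one level, in each of which, as here, a carbon-carbon bond forms, a hydrogen-oxygen bond forms, a carbon-carbon bond breaks, a hydrogen-nitrogen bond breaks, a carbon-nitrogen single bond becomes a double bond and a carbon-oxygen double bond becomes a single bond. Of a structure only the changing bonds, and which of them have an atom in common, decide on membership; 10 non-hydrogen atoms is the largest member's size. The reactant is a carboxylic acid and a primary amine in one molecule, and its three-membered ring consists of C3, C6 and one methylene carbon. C4 carries a hydroxyl group beside the carbonyl oxygen O1, and H7 is one of the two hydrogens on N7. The ring bond C3-C6 breaks, and so does the N7-H7 bond. C3-C4 forms, as does O1-H7. C6-N7 rises to a double bond, and C4-O1 drops to a single bond. At the saddle point the reacting atoms C3, C4, O1, H7, N7 and C6 form a ring of six atoms. The product is an imine and a geminal diol in one molecule: a new three-membered ring joins C3, C4 and the methylene that linked them in the reactant. C4 now bears two hydroxyl groups, C3 is linked to C6 through the former ring methylene, and N7 bears one hydrogen. The two barriers are taken from the minimum at the reactant end of the path; one level serves throughout, B3LYP-D3(BJ)/def2-SVP in the gas phase, for geometries and harmonic frequencies too; in this class one molecule passes through the saddle point. Zero-point energy is what a molecule's vibrations keep at absolute zero; a barrier takes in its change from starting point to saddle point. This step's barrier: 50.3 kcal/mol in electronic energy, 46.4 kcal/mol with zero-point energy; the correction is -3.9 kcal/mol. 53 steps counted for the class: a median correction of -3.3 kcal/mol, four in five between -4.6 kcal/mol and -1.9 kcal/mol; this step's correction lies inside that range. Taking 3.3 kcal/mol off the electronic barrier of each of these steps gave the one with zero-point energy to within 1.4 kcal/mol in at least four cases in five: the margin to keep. Here: 50.3 kcal/mol less 3.3 kcal/mol leaves 47.0 kcal/mol, against 46.4 kcal/mol computed: 0.6 kcal/mol apart, inside the margin.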